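What happens at the transition state when the methyl group on the aldehyde carbon is replaced by a trifluoromethyl group?

Start with the drawings. The furan `CO[c:8]1[cH:2][cH:9]o[cH:7]1` has a methoxy group on C8, and C8 stands between C2 and C7 in the ring. C7 and C9 are the two ring carbons next to the ring oxygen. The partner is an aldehyde, `C[CH:6]=[O:5]` in the methyl member and `[O:5]=[CH:6]C(F)(F)F` in the trifluoromethyl member, with its carbon labelled C6 and its oxygen O5. Two bonds form, C7-C6 and C9-O5, while C6-O5, C7-C8 and C2-C9 drop to single bonds and C8-C2 rises to a double bond. The reacting atoms make a ring of six atoms at the transition state, and its shape is exo. The one thing changed is the group on C6, an atom that gains a bond.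

From these structures one would expect the furan to feed electrons into the carbonyl, with the methoxy group adding to that flow. The forecaster reasoned that the barrier would hang on how low the empty orbital of the carbonyl lay and how positive its carbon was. The forecaster thought the methyl group would donate density to the carbonyl and make a sluggish partner of it. It expected the three fluorines to pull density from C6 and to lower the empty orbital. The forecaster expected the trifluoromethyl member to have the lower barrier, and it guessed how wide the gap would be.

Energies now: the level is ωB97M-V/def2-TZVP//B3LYP-D3(BJ)/def2-SVP in the gas phase and the energies are given in electronic energy, unless something else is named; a barrier is counted from the separated molecules. On the two barriers, the blind forecast that the trifluoromethyl member would have the lower barrier holds: the barrier in electronic energy above the separated molecules at ωB97M-V/def2-TZVP//B3LYP-D3(BJ)/def2-SVP in the gas phase for the trifluoromethyl member, 9.7 kcal/mol, is lower than that for the methyl member, 20.9 kcal/mol. The width of the gap comes next: the blind forecast of 8.0 kcal/mol for the gap by which the trifluoromethyl member would lie below the other, both barriers taken in electronic energy above the separated molecules at ωB97M-V/def2-TZVP//B3LYP-D3(BJ)/def2-SVP in the gas phase, came out 3.2 kcal/mol too small. Between the two members, the barrier in electronic energy above the separated molecules at ωB97M-V/def2-TZVP//B3LYP-D3(BJ)/def2-SVP in the gas phase of the trifluoromethyl member lies 11.2 kcal/mol below that of the methyl member.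

Now to your question: each member's transition state, one bond at a time. By bond order is meant the Wiberg bond order in the IAO basis, at B3LYP-D3(BJ)/def2-SVP. The varied group stands on C6. The bond to ask about next is C7-C6, with C9-O5 beside it. Which of the two is further along in each member? At the transition state of the methyl member, C7-C6 is further along than C9-O5, and at the transition state of the trifluoromethyl member, C9-O5 is less advanced than C7-C6. And how far have they come, set side by side? The two members are about the same in the mean share of their change in bond order that the two forming bonds have made, the share of its change in bond order that C7-C6 has made and the share of its change in bond order that C9-O5 has made, all at the transition state. How evenly do the two bonds change? The synchronicity at the transition state of the trifluoromethyl member, 0.66, is smaller than that at the transition state of the methyl member, 0.72. Where does each transition state stand on the path? The transition state is central in both members.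

The step ends in the bridged products `COC1=C[C@@H]2O[C@H]1[C@@H](C)O2` and `COC1=C[C@@H]2O[C@@H](C(F)(F)F)[C@H]1O2`. The reaction energy in electronic energy between the separate, relaxed molecules of the two sides at ωB97M-V/def2-TZVP//B3LYP-D3(BJ)/def2-SVP in the gas phase for the methyl member, -4.1 kcal/mol, is higher than that for the trifluoromethyl member, -12.2 kcal/mol. Finally, the barrier in electronic energy above the separated molecules at B3LYP-D3(BJ)/def2-SVP in the gas phase for the methyl member, 19.4 kcal/mol, is higher than that for the trifluoromethyl member, 7.8 kcal/mol.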